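`Clc1ccccc1[C:2]#[N+:1][O-:8].CC(=O)[C:3]#[CH:5]`

C2-C5 and O8-C3 are the two bonds you have to make in `Clc1ccccc1[C:2]#[N+:1][O-:8].CC(=O)[C:3]#[CH:5]>>CC(=O)[c:3]1[o:8][n:1][c:2](-c2ccccc2Cl)[cH:5]1`. As drawn, nothing has to be broken outright. N1-O8, C2-N1 and C5-C3 stay as links between the same atoms, and you will find them in the ring on the right. The step drawn here, read from left to right, is a 1,3-dipolar cycloaddition of a nitrile oxide to an alkyne.

So let us read the left side together. In `[O-:8][N+:1]#[C:2]c1ccccc1Cl`, C2 carries the chlorinated benzene ring and is triple-bonded to N1; N1 carries the positive formal charge and is bonded to O8, which carries the negative one. In `[CH:5]#[C:3]C(C)=O`, C3 carries the acetyl group and is triple-bonded to C5, the terminal carbon with its hydrogen. You now have a chain of three atoms, C2, N1 and O8, and a pair of carbons, C3 and C5. The ends of the chain have to meet the pair: C2 goes to C5, and O8 goes to C3. The drawing thus puts the oxygen on the carbon that carries the acetyl group. In `CC(=O)[c:3]1[cH:5][c:2](-c2ccccc2Cl)[n:1][o:8]1` you see the result, a ring of five atoms with the acetyl group on C3 and the chlorinated benzene ring on C2.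

Two things are open now, and we take them up on the way. Before any numbers, two conventions. What follows is electronic energy at B3LYP-D3(BJ)/def2-SVP in the gas phase, with each barrier counted from the complex of the two partners, wherever nothing else is named. The bond orders are of Wiberg's kind, in the IAO basis.

Where does the transition state lie? 23% of the stretch of the path in which the bonds change lies before the transition state. Watch C2 with C5, and O8 with C3. 23% of the way along the stretch of the path in which the bonds change, the electronic energy at B3LYP-D3(BJ)/def2-SVP in the gas phase lies 17.2 kcal/mol above the complex of the two partners; C2-C5 measures 2.14 Å (bond order 0.30), O8-C3 measures 2.44 Å (0.16). How high is the barrier? The calculation gives a barrier of 17.2 kcal/mol at B3LYP-D3(BJ)/def2-SVP in the gas phase, in electronic energy, above the complex of the two partners. Right beside it stands a barrier of 19.4 kcal/mol at ωB97M-V/def2-TZVP//B3LYP-D3(BJ)/def2-SVP in the gas phase, in electronic energy, above the complex of the two partners. Is that transition state early or late? Early or late is judged here by the bond orders: on average the two forming bonds have come 19% of their way at the transition state (early under 40%, late over 60%), which makes it early; the place on the way, in per cent of the stretch, is a second measure.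

And do C2-C5 and O8-C3 change together, or one after the other? Along the path C2-C5 changes before O8-C3. Where along the stretch does each bond reach its midpoint? C2-C5 is half changed at 40% of the stretch of the path in which the bonds change, and O8-C3 is half changed at 61% of that stretch. Along the path the bonds change in one stage.

Now come back to C2 with C5, and to O8 with C3. 74% of the way along the stretch of the path in which the bonds change, the electronic energy at B3LYP-D3(BJ)/def2-SVP in the gas phase lies 23.1 kcal/mol below the complex of the two partners; C2-C5 measures 1.52 Å (bond order 1.06), O8-C3 measures 1.86 Å (0.73). The path goes on beyond the point at 74% of that stretch: the energy there is still 48.4 kcal/mol above the minimum at the product end of the path. The calculation arrives at a -71.5 kcal/mol reaction energy at B3LYP-D3(BJ)/def2-SVP in the gas phase, in electronic energy, between the minima at the two ends of the path.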